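Given `C/[CH:7]=[CH:2]/[CH2:4][O:8]/[CH:6]=[CH:5]\c1ccc(Br)cc1>>C[C@H:7]([CH:2]=[CH2:4])[C@@H:5](c1ccc(Br)cc1)[CH:6]=[O:8]`, how high is the barrier, what does the transition state look like, and how close can somebody come who sees only the structures?

The forecaster pictured the ether oxygen O8 ending up as the aldehyde oxygen on C6. Let us read the drawing with that thought in mind. C7 carries the methyl group and is double-bonded to C2. C2 is joined to C4, C4 to O8 and O8 to C6. C6 is double-bonded to C5, and C5 bears the bromophenyl ring. In the product C5 and C7 are joined, so C5-C7 forms and O8-C4 breaks. C6-O8 and C4-C2 each rise to a double bond, while C5-C6 and C2-C7 each drop to a single bond.

As drawn, from left to right, this step is a Claisen-type [3,3]-sigmatropic rearrangement of an allyl vinyl or allyl aryl ether, sulfide or amine.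

Now follow the forecast, one thought at a time. The forecaster reasoned that the aryl group could delocalize the partial radical-like character developing at C5. That help should lower the barrier somewhat compared with an unsubstituted system. The methyl group on C7 was thought to add a small cost and little electronic help. The forecaster expected the bromine to be remote and roughly neutral. It reasoned that the conjugation lost between the aryl group and the double bond would be paid back only partly, so the net effect should still be a lowering. From these thoughts the forecaster settled on a figure for the barrier.

The forecaster then pictured the transition state as somewhat dissociative. It expected the breaking bond O8-C4 to be stretched already. It expected the forming bond C5-C7 to be still long, lengthened further by the substituents at its two ends. The forecaster judged bond breaking and bond making to be roughly balanced in progress, which would make the transition state central.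

Now we can turn to the calculation, and we start with the barrier. Unless something else is named, an energy here is an enthalpy at ωB97X-D/def2-SVP on geometries from B3LYP-D3(BJ)/def2-SVP in the gas phase and a barrier is counted from the reactant at its lowest located minimum. In the calculation, the barrier in enthalpy above the reactant at its lowest located minimum in the gas phase, always with the saddle point and the minima on both sides as optimised at B3LYP-D3(BJ)/def2-SVP, comes to 21.5 kcal/mol at B3LYP-D3(BJ)/def2-SVP, 20.6 kcal/mol at B3LYP-D3(BJ)/def2-TZVP, 24.7 kcal/mol at PBE0-D3(BJ)/def2-TZVP, 28.2 kcal/mol at ωB97X-D/def2-TZVP and 29.0 kcal/mol at ωB97X-D/def2-SVP. The blind forecast of 27.0 kcal/mol for the barrier in enthalpy above the reactant at its lowest located minimum at ωB97X-D/def2-SVP//B3LYP-D3(BJ)/def2-SVP in the gas phase came out 2.0 kcal/mol too low, which counts as a hit. For the step from end to end, the calculation has a -12.6 kcal/mol reaction energy at ωB97X-D/def2-SVP//B3LYP-D3(BJ)/def2-SVP in the gas phase, in enthalpy, between the reactant and the product, each at its lowest located minimum.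

Now the geometry. At the transition state the six reacting atoms form a ring, lying roughly as in the chair form of cyclohexane. For the new carbon-carbon bond the path ends with C5-C7 measuring 1.57 Å at the product end of the path, and the optimised structure at the saddle point has C5-C7 measuring 2.52 Å at the transition state. The forecast of 2.35 Å for C5-C7 came out 0.17 Å too short. For the carbon-oxygen bond the path has O8-C4 measuring 1.43 Å at the reactant end of the path, then O8-C4 measuring 2.07 Å at the transition state. The forecast of 1.95 Å for O8-C4 came out 0.12 Å too short, which counts as a hit.

Next, the bond orders. The charges are IAO charges and the bond orders are of Wiberg's kind, in the IAO basis, at B3LYP-D3(BJ)/def2-SVP. The saddle point carries a C5-C7 bond order of 0.23 at the transition state and an O8-C4 bond order of 0.32. The two bonds headed for double bonds show a C6-O8 bond order of 1.46 and a C4-C2 bond order of 1.46. The two bonds headed for single bonds show a C5-C6 bond order of 1.41 and a C2-C7 bond order of 1.49.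

Look also at the two atoms of the breaking bond. For the oxygen the path has O8 with a charge of -0.33 e at the reactant end of the path, then O8 with a charge of -0.44 e at the transition state. For its carbon partner the path has C4 with a charge of -0.04 e at the reactant end of the path, then C4 with a charge of -0.14 e at the transition state.

Now put the progress of the two main bonds side by side. C5-C7 has covered 25% of the way to its product bond order, and O8-C4 has covered 65% of the way to its product bond order. Their progress is thus less balanced than the forecaster guessed, with bond breaking ahead of bond making. The two forming and breaking bonds have made 45% of their change in bond order on average, and the saddle point has a synchronicity of 0.55 at the transition state. At the transition state, C5-C7 is less advanced than O8-C4, and along the path O8-C4 changes before C5-C7. The path has a single stage. The blind forecast that the transition state would be central holds: the transition state is central.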